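Read off the drawn structures of `C/[N:2]=[C:4](\O)[N:3]=[C:1](C)C>>C[N:2]1[C:1](C)(C)[N:3]=[C:4]1O`, a methyl group sits on N2, a hydroxyl group on C4 and two methyl groups on C1, and N3 carries no group and links C4 to C1. A class means here the same pattern of bonds that form, break or change their order, between the same elements; its members are steps of two public data sets, computed anew. The reactant is an open-chain molecule with a backbone of four atoms in the sequence N2, C4, N3, C1: a double bond joins N2 and C4, a single bond joins C4 and N3, and a double bond joins N3 and C1. The two ends of this backbone are N2 and C1. N2 has two bonded neighbours in the reactant, C4 and its methyl carbon, and C1 has three, N3 and its two methyl carbons. Reactant and product have the same atoms, so the step is an isomerisation, and neither species carries a formal charge. One bond forms: C1-N2 forms and joins the two ends of the backbone. C1-N3 drops to a single bond, C4-N2 drops to a single bond, and C4-N3 rises to a double bond. The bond from C4 to oxygen and the bonds to the three methyl groups stand unchanged on both sides of the arrow. The product contains a new four-membered ring made of N2, C1, N3 and C4. In that ring C1 is a saturated carbon with two methyl groups, N2 is a tertiary nitrogen with one methyl group, N3 has no group, and C4 holds the hydroxyl group. Barriers from the minimum at the reactant end of the path, in electronic energy, in the gas phase, on geometries optimised at B3LYP-D3(BJ)/def2-SVP. Between M06-2X/def2-TZVP and ωB97M-V/def2-TZVP this step's barrier moves by -2.2 kcal/mol: from 36.0 kcal/mol to 33.8 kcal/mol. Its class, 33 steps computed alike, has a median of -1.9 kcal/mol for that change, with eight of ten from -2.3 kcal/mol to -1.4 kcal/mol: this step lies inside that span. What to allow for on a next step of this class computed alike: 0.5 kcal/mol around the barrier at M06-2X/def2-TZVP with the class's median added, as in eight of ten or more of these steps. On this step itself 36.0 kcal/mol with the median added gives 34.1 kcal/mol, 0.3 kcal/mol from the 33.8 kcal/mol at ωB97M-V/def2-TZVP: within that allowance; with nothing added the two barriers lie 2.2 kcal/mol apart; this step is one of the 33 steps counted.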